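What changes in this step, atom by atom, and what is bonded to the atoms that react?

Start with the drawing and the groups on its reacting atoms: `[CH3:7][OH:1].c1ccc(/[CH:8]=[N:5]/c2ncco2)cc1>>[CH2:7]=[O:1].c1ccc([CH2:8][NH:5]c2ncco2)cc1`.

The step drawn here, read from left to right, is an uncatalysed transfer of two hydrogens from an alcohol to an imine.

On the left, methanol is the alcohol: C7 carries three hydrogens, H7 among them, and the oxygen O1, which carries H1. The imine beside it has its double bond between C8 and N5. C8 bears a phenyl ring and one hydrogen, and N5 bears an oxazole ring. That ring has five members, one oxygen and one nitrogen among them. N5 is bonded to the ring carbon lying between those two ring heteroatoms.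

On the right stand formaldehyde and an amine. In formaldehyde, C7 carries two hydrogens and a double bond to O1, and O1 carries no hydrogen. In the amine, C8 is a methylene carbon between the phenyl ring and N5, and N5 bears the former H1, C8 and the oxazole ring.

The new bonds on the product side are H7-C8 and H1-N5. The bonds that are gone are H7-C7 and O1-H1. H7 passes from C7 to C8, and H1 passes from O1 to N5. C7-O1 rises to a double bond. C8-N5 drops to a single bond.

The geometries come from B3LYP-D3(BJ)/def2-SVP and stay the same at both levels; reaction energies are differences between the separate, relaxed molecules of the two sides; electronic energies in the gas phase are used throughout.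

For this step the calculation gives a reaction energy of 1.1 kcal/mol at M06-2X/def2-TZVP and of -1.3 kcal/mol at ωB97M-V/def2-TZVP; that is a shift of -2.4 kcal/mol; so the reaction energy changes sign with the level.

Over 168 counted steps of this class, the median shift is -1.2 kcal/mol, with eight of ten between -1.6 kcal/mol and -0.9 kcal/mol; this step, one of those counted, lies under that span.

For a further step of this class, take 1.2 kcal/mol off its reaction energy at M06-2X/def2-TZVP to estimate the one at ωB97M-V/def2-TZVP; 0.4 kcal/mol is the margin, as far as that span reaches from the median; what the margin covers is the shift's spread among the counted steps, not the error of either level.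

On this step: 1.1 kcal/mol less 1.2 kcal/mol gives -0.1 kcal/mol, where ωB97M-V/def2-TZVP gives -1.3 kcal/mol; the difference, 1.2 kcal/mol, is outside the margin.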